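Look first at what the forecaster could see: the structures, the bonds that change, the level, the medium and the question asked. It could see no number from the calculation. You start from the same place, so here is the step: `c1coc(/[CH:5]=[CH:3]/[CH2:1][B:4]2OCCO2)c1>>c1coc([C@H:5]([CH:3]=[CH2:1])[B:4]2OCCO2)c1`.

As drawn, from left to right, this step is a 1,3-borotropic shift of an allylboron compound.

What can you read off the drawing? The reactant holds two five-membered rings, one a furan and the other the ring that carries boron. On the left, the furan ring is attached to C5, C5 is double-bonded to C3, and C3 is joined to the methylene carbon C1, which bears the boron atom B4. On the right, C5 is a stereocentre bearing B4, the furan ring and a vinyl group. The bond B4-C5 forms and the bond B4-C1 breaks. C3-C5 drops to a single bond, and C1-C3 rises to a double bond.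

What would someone with only this drawing make of it? The forecaster pictured B4 bridging both ends of the three-carbon unit at the transition state. The forecaster reasoned that the two oxygens on boron would donate into its empty orbital, and that this would make boron less electrophilic and raise the barrier. It thought the furyl ring on C5 would help the transition state modestly. The forecaster judged that the reactant would keep its alkene conjugated with the ring, so the step should be somewhat uphill. From there it reasoned that the transition state should lie past the midpoint. It expected the forming B4-C5 bond to be already shorter than the breaking B4-C1 bond, with boron roughly equidistant from both ends but slightly closer to C5. The forecaster concluded that both opposing effects should go into its estimate of the barrier.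

Now open the calculation, and take the geometry to begin with. For the new bond, the calculation gives B4-C5 measuring 1.58 Å at the product end of the path, and then B4-C5 measuring 1.84 Å at the transition state. The forecast of 1.98 Å for B4-C5 came out 0.14 Å too long, which counts as a hit.

What about the bond that breaks? It appears as B4-C1 measuring 1.57 Å at the reactant end of the path, and then as B4-C1 measuring 1.94 Å at the transition state. The forecast of 2.15 Å for B4-C1 came out 0.21 Å too long.

Set the two distances side by side. B4-C1 at the transition state, 1.94 Å, is longer than B4-C5, 1.84 Å.

You need one convention for the next numbers: charges are IAO charges and bond orders are Wiberg bond orders in the IAO basis, at B3LYP-D3(BJ)/def2-SVP. Along the path the bonds change in one stage.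

How far have the bonds come at the saddle point? The computed structure has B4-C5 with a bond order of 0.48 at the transition state and B4-C1 with a bond order of 0.42. Within the allyl unit you find C1-C3 with a bond order of 1.32 and C3-C5 with a bond order of 1.18. B4-C5 has made 52% of its change in bond order, and B4-C1 has made 57% of its change in bond order. You can also read off a synchronicity of 0.96 at the transition state. The two forming and breaking bonds have made 54% of their change in bond order on average at the transition state. The blind forecast that the transition state would be late does not hold: the transition state is central.

Where does the charge go? Boron starts with a charge of 0.50 e on B4 at the reactant end of the path and has a charge of 0.50 e on B4 at the transition state. Look next at the carbon that loses boron, which has a charge of -0.40 e on C1 at the reactant end of the path and a charge of -0.34 e on C1 at the transition state. The carbon that receives boron has a charge of -0.17 e on C5 at the reactant end of the path and a charge of -0.23 e on C5 at the transition state.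

That leaves the energies, and you need their convention as well: barriers are counted from the minimum at the reactant end of the path; unless something else is named they are given in electronic energy, in the gas phase, at ωB97M-V/def2-TZVP//B3LYP-D3(BJ)/def2-SVP. For the step as a whole, the calculation has a reaction energy of 6.2 kcal/mol in electronic energy between the minima at the two ends of the path at ωB97M-V/def2-TZVP//B3LYP-D3(BJ)/def2-SVP in the gas phase.

And how high is the climb? On the geometries optimised at B3LYP-D3(BJ)/def2-SVP, the saddle point's and those of the minima on both sides, the barrier in electronic energy above the minimum at the reactant end of the path in the gas phase comes to 43.6 kcal/mol at B3LYP-D3(BJ)/def2-SVP, 46.7 kcal/mol at B3LYP/6-31G(d), 45.8 kcal/mol at B3LYP-D3(BJ)/def2-TZVP, 40.0 kcal/mol at M06-2X/6-31G(d) and 42.0 kcal/mol at ωB97M-V/def2-TZVP. The blind forecast of 33.0 kcal/mol for the barrier in electronic energy above the minimum at the reactant end of the path at ωB97M-V/def2-TZVP//B3LYP-D3(BJ)/def2-SVP in the gas phase came out 9.0 kcal/mol too low.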